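`C[C:5](=[CH2:4])[C:9](c1cc(F)cc(F)c1)=[N+:1]=[N-:6]`

Which bonds have to be made and which broken, and between which of the labelled atoms, C4, C5, C9, N1 and N6? You read that off the drawing: `C[C:5](=[CH2:4])[C:9](c1cc(F)cc(F)c1)=[N+:1]=[N-:6]>>C[C:5]1=[C:9](c2cc(F)cc(F)c2)[N:1]=[N:6][CH2:4]1`. The step drawn here, read from left to right, is a 1,5-electrocyclisation of a vinyldiazo compound to a 3H-pyrazole.

Start on the left, where you have one open-chain molecule. Its diazo group runs from C9 through N1 to N6, with a formal plus charge on N1 and a formal minus charge on N6. Its vinyl unit is the double bond from C5 to the methylene carbon C4, and C5 is attached to the diazo carbon C9. On the right you again have one molecule, now a five-membered ring with two adjacent nitrogens, and as drawn it carries no formal charge at any atom.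

What is new on the product side? C4-N6 forms: the terminal nitrogen and the methylene end have no bond between them on the left, and this one closes the ring. And what is gone? No pair of bonded atoms comes apart. Instead, C4-C5 and C9-N1 each drop to a single bond and C5-C9 rises to a double bond, while the formal charges on N1 and N6 disappear.

What sits at these atoms? C4 has two hydrogens and no substituent. C5 carries a methyl group. C9 carries a phenyl ring with fluorine at both meta positions.

Throughout this class one molecule becomes another; the geometries, the harmonic frequencies and the energies all come from one level, B3LYP-D3(BJ)/def2-SVP in the gas phase; for both reaction energies the reactant side's energy is taken off the product side's: a difference between the reactant and the product, each at its lowest located minimum; each species counts as an ideal gas at 1 atm, 298.15 K. This step's reaction energy: -10.8 kcal/mol in electronic energy, -9.0 kcal/mol in free energy; the correction is +1.8 kcal/mol. The entropy term alone comes to +1.2 kcal/mol: as many molecules leave as entered, and what changes is mostly vibration; the remaining +0.6 kcal/mol of the correction comes from zero-point energy and thermal enthalpy. Over 14,077 computed steps of every class in which one molecule becomes another (up to 26 non-hydrogen atoms), the correction has a median of 0.0 kcal/mol, and four in five lie between -1.7 kcal/mol and +2.8 kcal/mol; for a step whose class is not counted, that gives: the electronic reaction energy as it stands, margin 2.8 kcal/mol. In this class by itself 97 steps are counted: a median correction of +1.8 kcal/mol, with four in five from +1.0 kcal/mol to +2.4 kcal/mol; this step's own correction lies inside that range. For a further step of the class: add 1.8 kcal/mol to its electronic reaction energy to obtain the one in free energy; margin 0.8 kcal/mol, that range's farthest reach from its median; what the margin covers is the correction's spread, not the error of a reaction energy. Here the rule by the count of molecules leaves -10.8 kcal/mol as it stands, and the calculation gives -9.0 kcal/mol: a gap of 1.8 kcal/mol, inside that rule's margin of 2.8 kcal/mol. The class's rule on this step: -10.8 kcal/mol plus 1.8 kcal/mol gives -9.0 kcal/mol, which is the computed value to the tenth; of the two the class's rule lands nearer.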